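`C/[C:1](c1ccccc1)=[S+:8]\[O-:9].FC(F)(F)[C:7]#[CH:3]>>C[C@@:1]1(c2ccccc2)[S:8][O:9][C:7](C(F)(F)F)=[CH:3]1`

`C/[C:1](C1OCCO1)=[S+:8]\[O-:9].FC(F)(F)[C:7]#[CH:3]>>C[C@@:1]1(C2OCCO2)[S:8][O:9][C:7](C(F)(F)F)=[CH:3]1`

Taken from left to right as drawn, the one reaction is a 1,3-dipolar cycloaddition of a sulfine (a thiocarbonyl oxide) to an alkyne and so is the other.

The group on C1 is the single change between the two structures: a phenyl ring in the phenyl member, a 1,3-dioxolan-2-yl ring in the 1,3-dioxolan-2-yl member. On the left-hand side of each reaction stand two separate molecules. One is the sulfine, in which C1 carries a methyl group and the varied group and is double-bonded to S8; S8 bears a positive formal charge and is bonded to O9, which bears a negative one. The other, in both members, is the alkyne, with a triple bond between C3, which carries hydrogen, and C7, which carries a trifluoromethyl group. On the right-hand side stands one molecule, with a ring of five atoms: C1, S8, O9, C7 and C3. Two bonds form in both members: C1-C3 and O9-C7. C1-S8 drops to a single bond. C3-C7, triple on the left-hand side, is a double bond on the right-hand side. The formal charges on S8 and O9 are absent from the right-hand side. No atom pair bonded on the left-hand side is separated on the right-hand side. The varied group stands directly on C1, an atom whose bonds change, on both sides of each reaction. In the phenyl member a ring carbon of the group is bonded to C1; in the 1,3-dioxolan-2-yl member it is the ring carbon between the two oxygens, and those two oxygens are bonded to that carbon, not to C1.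

The same structures, those optimised at B3LYP-D3(BJ)/def2-SVP, are used at both levels; only the level changes; the reaction energies stay electronic and in the gas phase; one definition serves both members: right-hand side less left-hand side, taken between the separate, relaxed molecules of the two sides; lower means more negative or less positive, and a lower member is named only where the two differ by more than 1.0 kcal/mol.

At B3LYP-D3(BJ)/def2-SVP, -60.5 kcal/mol is computed as the reaction energy of the phenyl member, -68.2 kcal/mol as that of the 1,3-dioxolan-2-yl member; the two differ by 7.7 kcal/mol, with the 1,3-dioxolan-2-yl member the lower.

Taken at ωB97M-V/def2-TZVP, the reaction energy is -51.6 kcal/mol in the phenyl member's case and -56.9 kcal/mol in the 1,3-dioxolan-2-yl member's; the two differ by 5.3 kcal/mol, with the 1,3-dioxolan-2-yl member the lower.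

The 1,3-dioxolan-2-yl member's reaction energy less the phenyl member's equals the energy of an exchange on paper, in which the 1,3-dioxolan-2-yl member's reaction runs forwards and the phenyl member's backwards.

Between B3LYP-D3(BJ)/def2-SVP and ωB97M-V/def2-TZVP the shifts in reaction energy are +8.9 kcal/mol for the phenyl member, +11.3 kcal/mol for the 1,3-dioxolan-2-yl member; with its sign, the difference is -7.7 kcal/mol before and -5.3 kcal/mol after the change, 2.4 kcal/mol apart.

From 461 reactions of this class 566 pairs were formed and counted: by size, reaction energies shift by 11.6 kcal/mol in the median and differences change by 0.6 kcal/mol; eight in ten differences change by no more than 1.8 kcal/mol; 435 pairs can be ranked at B3LYP-D3(BJ)/def2-SVP, and at ωB97M-V/def2-TZVP the ranking is unchanged in 374, reversed in none and lost, as too close, in 61; this pair was itself counted.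

On a further pair from this class, carry the difference at B3LYP-D3(BJ)/def2-SVP over unchanged; eight times out of ten the difference at ωB97M-V/def2-TZVP lies within 1.8 kcal/mol of that; of the 435 ranked pairs the ranking survives in 374; one reaction energy alone shifts by 11.6 kcal/mol in the median, at least double the 0.6 kcal/mol of a difference; whether either level is right in itself, these counts do not say.

This pair's own difference changes by 2.4 kcal/mol between the two settings, outside the rule's 1.8 kcal/mol; the 1,3-dioxolan-2-yl member stays the lower member, at B3LYP-D3(BJ)/def2-SVP and at ωB97M-V/def2-TZVP.

How often such an estimate holds was counted on some computed cases of the class; for further cases it may hold less often.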